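Which groups sit on the reacting atoms of `C1CO[B:3]([CH2:4][C:6](C2CC2)=[O:2])OC1>>C1CO[B:3]([O:2][C:6](C2CC2)=[CH2:4])OC1`? B3 carries two oxygens of its ring, and its third bond goes to the methylene carbon C4. C4 is joined to C6, the carbonyl carbon, which bears O2 and a cyclopropyl group.

What changes between the two sides? The step drawn here, read from left to right, is a 1,3-shift of boron from carbon to oxygen in an alpha-boryl ketone. In the same step B3-O2 forms and B3-C4 breaks. C4-C6 rises to a double bond and C6-O2 drops to a single bond.

How high should the barrier be? The forecaster pictured a concerted shift with boron attached to C4 and O2 in the transition state. The forecaster reasoned that the ring oxygens would temper the Lewis acidity of boron and still leave enough of it to engage the lone pair of O2. The cyclopropyl group should slightly stabilise the developing double bond and the partial positive character at C6. The forecaster expected the cyclic geometry and the stretching of the boron-carbon bond to keep the barrier from being trivial.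

Which side should lie lower? The forecaster argued that the boron-oxygen bond would be considerably stronger than the boron-carbon bond. Lone-pair conjugation of oxygen with the new double bond should add to this, and the two should outweigh the loss of the carbonyl pi bond. The oxygen-bound product should therefore lie below the ketone.

What height does the calculation find? Unless the sentence names something else, read every energy as electronic energy at ωB97M-V/def2-TZVP on geometries from B3LYP-D3(BJ)/def2-SVP in the gas phase and every barrier as measured from the reactant at its lowest located minimum. In the calculation the step faces a barrier of 27.3 kcal/mol at ωB97M-V/def2-TZVP//B3LYP-D3(BJ)/def2-SVP in the gas phase, in electronic energy, above the reactant at its lowest located minimum. On this height, the blind forecast of 24.0 kcal/mol for the barrier in electronic energy above the reactant at its lowest located minimum at ωB97M-V/def2-TZVP//B3LYP-D3(BJ)/def2-SVP in the gas phase turned out 3.3 kcal/mol too low.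

What happens to that height in other kinds of energy? With zero-point energy included, the step has a barrier of 25.6 kcal/mol at ωB97M-V/def2-TZVP//B3LYP-D3(BJ)/def2-SVP in the gas phase, in electronic energy with zero-point energy, above the reactant at its lowest located minimum. At B3LYP-D3(BJ)/def2-SVP in the gas phase, electronic energy with zero-point energy in place of electronic energy lowers the barrier, counted from the reactant at its lowest located minimum, by 1.7 kcal/mol. Enthalpy gives a barrier of 25.3 kcal/mol at ωB97M-V/def2-TZVP//B3LYP-D3(BJ)/def2-SVP in the gas phase, in enthalpy, above the reactant at its lowest located minimum. At B3LYP-D3(BJ)/def2-SVP in the gas phase, enthalpy in place of electronic energy lowers the barrier, counted from the reactant at its lowest located minimum, by 2.0 kcal/mol.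

The free energy of activation is the difference in Gibbs free energy between the transition state and the reactant, the quantity that enters the rate of a step. The harmonic treatment yields a barrier of 26.8 kcal/mol at ωB97M-V/def2-TZVP//B3LYP-D3(BJ)/def2-SVP in the gas phase, in free energy (harmonic, 1 atm), above the reactant at its lowest located minimum. At B3LYP-D3(BJ)/def2-SVP in the gas phase, free energy (harmonic, 1 atm) in place of electronic energy moves the barrier, counted from the reactant at its lowest located minimum, by 0.5 kcal/mol: the two values count as about the same. The treatment of low modes brings a barrier of 26.3 kcal/mol at ωB97M-V/def2-TZVP//B3LYP-D3(BJ)/def2-SVP in the gas phase, in free energy (low modes after Grimme, 1 atm), above the reactant at its lowest located minimum. The other standard state gives a barrier of 26.8 kcal/mol at ωB97M-V/def2-TZVP//B3LYP-D3(BJ)/def2-SVP in the gas phase, in free energy (harmonic, 1 M), above the reactant at its lowest located minimum for harmonic modes. For the low modes it gives a barrier of 26.3 kcal/mol at ωB97M-V/def2-TZVP//B3LYP-D3(BJ)/def2-SVP in the gas phase, in free energy (low modes after Grimme, 1 M), above the reactant at its lowest located minimum.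

Where does the step lead? The path ends at a reaction energy of -7.7 kcal/mol at ωB97M-V/def2-TZVP//B3LYP-D3(BJ)/def2-SVP in the gas phase, in electronic energy, between the minima at the two ends of the path. The geometry level has a reaction energy of -8.9 kcal/mol at B3LYP-D3(BJ)/def2-SVP in the gas phase, in electronic energy, between the minima at the two ends of the path. The two species give a reaction energy of -7.3 kcal/mol at ωB97M-V/def2-TZVP//B3LYP-D3(BJ)/def2-SVP in the gas phase, in electronic energy, between the reactant and the product, each at its lowest located minimum. The blind forecast of -9.0 kcal/mol for the reaction energy in electronic energy between the reactant and the product, each at its lowest located minimum at ωB97M-V/def2-TZVP//B3LYP-D3(BJ)/def2-SVP in the gas phase turned out 1.7 kcal/mol too low, which counts as a hit.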